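What the forecaster could see was the structures, the bonds that change, the level and the medium. What it could not see was any number from the calculation.

The step on the page is `[CH2:9]=[N+:3]=[N-:1].COC[C:8]#[CH:4]>>COC[C:8]1=[CH:4][CH2:9][N:3]=[N:1]1`. As drawn, from left to right, this step is a 1,3-dipolar cycloaddition of a diazo compound to an alkyne. Partner A is `[CH2:9]=[N+:3]=[N-:1]`, which bears N1, N3 and C9, and partner B is `[CH:4]#[C:8]COC`, which bears C4 and C8.

Which bonds have to change? Two bonds form, C9-C4 and N1-C8, and they close a ring of five atoms. C4 carries a hydrogen, and C8 carries the methoxymethyl group. As drawn, C9-N3 drops to a single bond, and C4-C8 drops from a triple to a double bond.

What should the forming bonds look like at the saddle point? The forecaster reasoned that C9 was the more nucleophilic end of the dipole. It reasoned that C4 was the more electrophilic alkyne carbon. It expected C9-C4 to be clearly more advanced than N1-C8. The forming carbon-carbon distance should therefore be the shorter of the two.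

Where on the path should the saddle point lie? The forecaster judged that the step would release a great deal of energy, since two pi bonds would be traded for two sigma bonds. It concluded that the transition state should lie early.

How high should the climb be? The forecaster thought the methoxymethyl group would only slightly perturb the triple bond. It expected a barrier typical of a diazo dipole and a weakly activated alkyne, trimmed a little by that group.

Now the calculation, and first the energy of the whole step. Throughout, the level is ωB97M-V/def2-TZVP//B3LYP-D3(BJ)/def2-SVP in the gas phase, the energies are given in electronic energy and a barrier is counted from the separated molecules, unless something else is named. From one side of the reaction to the other, the calculation has a reaction energy that comes to -58.9 kcal/mol in electronic energy between the separate, relaxed molecules of the two sides at ωB97M-V/def2-TZVP//B3LYP-D3(BJ)/def2-SVP in the gas phase.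

What does reaching the saddle point cost each partner? Split into its parts, the 15.7 kcal/mol of electronic energy to distort partner A, the 7.7 kcal/mol of electronic energy to distort partner B and the electronic interaction energy of -12.1 kcal/mol between them add up to the barrier of 11.3 kcal/mol in electronic energy above the separated molecules at B3LYP-D3(BJ)/def2-SVP in the gas phase.

How high is the barrier from the separated molecules? The computed answer is a barrier of 14.7 kcal/mol in electronic energy above the separated molecules at ωB97M-V/def2-TZVP//B3LYP-D3(BJ)/def2-SVP in the gas phase. The blind forecast of 16.0 kcal/mol for the barrier in electronic energy above the separated molecules at ωB97M-V/def2-TZVP//B3LYP-D3(BJ)/def2-SVP in the gas phase lies 1.3 kcal/mol over the calculated value and counts as a hit.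

How close have the two new contacts come at the saddle point? The optimised structure has C9-C4 at 2.22 Å at the transition state. The forecast of 2.20 Å for C9-C4 is 0.02 Å shorter than the calculated value and counts as a hit. The same structure has N1-C8 at 2.40 Å. The forecast of 2.45 Å for N1-C8 is 0.05 Å longer than the calculated value and counts as a hit.

Has charge moved between the partners on the way up? The bond orders are of Wiberg's kind, in the IAO basis and the charges are IAO charges, at B3LYP-D3(BJ)/def2-SVP. Partner A has given up 0.10 e of charge at the transition state, and partner B has taken up 0.10 e of charge at the transition state.

What is the shape of the path? Along the path the bonds change in one stage.

How far along that path does the saddle point stand? The finished ring has C9-C4 at 1.49 Å at the product end of the path and N1-C8 at 1.43 Å. The forming bonds carry C9-C4 with a bond order of 0.32 at the transition state and N1-C8 with a bond order of 0.22. The bonds inside the partners carry C9-N3 with a bond order of 1.33, C4-C8 with a bond order of 2.57 and N3-N1 with a bond order of 2.31. C9-C4 stands at 30% of its change in bond order, and N1-C8 stands at 20% of its change in bond order. The two forming bonds have made 25% of their change in bond order on average, and the structure has a synchronicity of 0.79 at the transition state. The blind forecast that the transition state would be early holds: the saddle point is early.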